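`O=c1o[cH:8][cH:1][c:9](-c2ccccc2)[cH:6]1.FC(F)(F)[C:4]#[CH:3]>>O=C1O[C@@H:8]2[CH:1]=[C:9](c3ccccc3)[C@H:6]1[C:4](C(F)(F)F)=[CH:3]2`

`O=c1o[cH:8][cH:1][c:9](C(F)(F)F)[cH:6]1.FC(F)(F)[C:4]#[CH:3]>>O=C1O[C@H:8]2[CH:1]=[C:9](C(F)(F)F)[C@@H:6]1[C:4](C(F)(F)F)=[CH:3]2`

The two reactions shown share their class: either one, taken from left to right as drawn, is a Diels-Alder reaction of a 2-pyrone with an alkyne.

Both left-hand sides hold one and the same alkyne, whose terminal carbon C3 carries hydrogen and whose inner carbon C4 carries a trifluoromethyl group. Beside it stands a pyrone, in which C8, C1, C9 and C6 lie in that order between the ring oxygen and the carbonyl carbon. Each left-hand side therefore consists of two separate molecules, one of them with a six-membered ring, and each right-hand side of one bridged bicyclic lactone. Two bonds form in each reaction, C6-C4 and C8-C3, joining the two alkyne carbons to the pyrone ring. No link between two atoms is gone on the right-hand side. The triple bond C4-C3 drops to a double bond, C1-C8 drops to a single bond, C6-C9 drops to a single bond, and C9-C1 rises to a double bond. On the right-hand side C6 and C8 are the bridgehead atoms, linked by three bridges of two atoms each: C9 and C1, C4 and C3, and the ring oxygen with the carbonyl carbon. One group is changed: C9 carries a phenyl group in the phenyl member and a trifluoromethyl group in the trifluoromethyl member. On each side of each reaction this group stands on C9, an atom in the changing bonds C9-C1 and C6-C9, and next to C6, which carries the new bond C6-C4. C1 stands between C9 and C8, the atom that carries the new bond C8-C3.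

Both reaction energies are defined alike: the difference between the separate, relaxed molecules of the two sides, with the left-hand side subtracted; the structures of reactants and products were optimised once, in the gas phase, and both media use them; reaction energies are ranked with their signs, the more negative being the lower, and not ranked at 1.0 kcal/mol or less apart; neither the kind of energy nor the level changes: each number is an electronic reaction energy at B3LYP-D3(BJ)/def2-SVP.

Taken in the gas phase, the reaction energy is -45.3 kcal/mol in the phenyl member's case and -45.4 kcal/mol in the trifluoromethyl member's: too close to call, the difference being 0.1 kcal/mol.

For the reaction energy in a conductor-like polarizable continuum model of acetonitrile the calculation returns -43.8 kcal/mol for the phenyl member and -45.1 kcal/mol for the trifluoromethyl member: a difference of 1.3 kcal/mol, and the trifluoromethyl member lies lower.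

On paper, the trifluoromethyl member's reaction forwards and the phenyl member's backwards add up to an exchange, whose energy is the trifluoromethyl member's reaction energy less the phenyl member's.

As the medium changes, the phenyl member's reaction energy shifts by +1.5 kcal/mol, the trifluoromethyl member's by +0.3 kcal/mol: the difference goes from -0.1 kcal/mol to -1.3 kcal/mol, a change of 1.2 kcal/mol.

From 315 reactions of this class 533 pairs were formed and counted: a reaction energy shifts by 2.0 kcal/mol in the median, a difference by 0.5 kcal/mol (sizes only); eight in ten differences change by 0.9 kcal/mol at most; ranking is possible in the gas phase for 414 pairs: in the conductor-like model of acetonitrile the ranking comes out the same in 383, opposite in none, too close to call in 31; the pairs counted for the class include this pair.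

If a further pair from the class is to be judged, carry the difference in the gas phase over unchanged; eight times out of ten the difference in the conductor-like model of acetonitrile lies within 0.9 kcal/mol of that; of the 414 ranked pairs the ranking survives in 383; a difference changes by 0.5 kcal/mol in the median, a reaction energy on its own shifts by 2.0 kcal/mol: at least twice as much; agreement between the two settings is counted; the accuracy of the continuum model is a separate matter.

In this pair the difference changes by 1.2 kcal/mol, outside the rule's 0.9 kcal/mol; in the gas phase no lower member can be named, while in the conductor-like model of acetonitrile the trifluoromethyl member lies lower.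

How often such an estimate holds was counted on some computed cases of the class; for further cases it may hold less often.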